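`CO[C:8]1=[C:5](Cl)[CH2:9][O:2][C:1](=O)[CH2:4]1>>CO[C:8]([C:5](Cl)=[CH2:9])=[CH2:4].O=[C:1]=[O:2]`

`CC(C)[C:8]1=[C:5](Cl)[CH2:9][O:2][C:1](=O)[CH2:4]1>>CC(C)[C:8]([C:5](Cl)=[CH2:9])=[CH2:4].O=[C:1]=[O:2]`

The two reactions shown share their class: either one, taken from left to right as drawn, is a retro-hetero-Diels-Alder loss of carbon dioxide from a 3,6-dihydro-2-pyranone to a diene.

Each reaction has one molecule on its left-hand side, a six-membered ring with one oxygen among its members. The ring atoms, in order, are C8, C5, C9, O2, C1 and C4; a double bond joins C8 and C5, C5 carries chlorine, and C1 carries a carbonyl oxygen. Each right-hand side holds two molecules: a diene, built on the chain C4, C8, C5, C9, and carbon dioxide, built on C1, O2 and the carbonyl oxygen. Two ring bonds break, C4-C1 and C9-O2. C4-C8 rises to a double bond, as do C5-C9 and O2-C1, and C8-C5 drops to a single bond. The one group changed stands on C8: the methoxy member has a methoxy group there, attached through its oxygen, and the isopropyl member an isopropyl group, attached through its central carbon. On the left-hand side, C8 is an atom whose own bonds change, and its ring neighbour C4 is one end of the breaking bond C4-C1. On the right-hand side, the group stands on the same atom, an inner carbon of the diene, between C4 and C5.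

At neither level is a structure relaxed again: reactants and products stand as optimised at B3LYP-D3(BJ)/def2-SVP; a difference of 1.0 kcal/mol or less is too close to call; above that, the lower reaction energy is the more negative or less positive one; neither the kind of energy nor the medium changes: each number is an electronic reaction energy in the gas phase; both reaction energies are defined alike: the difference between the separate, relaxed molecules of the two sides, with the left-hand side subtracted.

At B3LYP-D3(BJ)/def2-SVP the reaction energy of the methoxy member is -1.4 kcal/mol and that of the isopropyl member 5.1 kcal/mol; the methoxy member's reaction energy is the lower of the two, by 6.5 kcal/mol.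

The methoxy member has a reaction energy of -7.8 kcal/mol at B3LYP-D3(BJ)/def2-TZVP, the isopropyl member one of -1.1 kcal/mol: the methoxy member is lower in reaction energy by 6.7 kcal/mol.

The isopropyl member's reaction energy less the methoxy member's equals the energy of an exchange on paper, in which the isopropyl member's reaction runs forwards and the methoxy member's backwards.

From B3LYP-D3(BJ)/def2-SVP to B3LYP-D3(BJ)/def2-TZVP, -6.4 kcal/mol is the shift of the methoxy member's reaction energy and -6.2 kcal/mol that of the isopropyl member's; with its sign, the difference is +6.5 kcal/mol before and +6.7 kcal/mol after the change, 0.2 kcal/mol apart.

From 306 reactions of this class 387 pairs were formed and counted: a reaction energy shifts by 6.6 kcal/mol in the median, a difference by 0.3 kcal/mol (sizes only); eight in ten differences change by 0.8 kcal/mol at most; ranking is possible at B3LYP-D3(BJ)/def2-SVP for 285 pairs: at B3LYP-D3(BJ)/def2-TZVP the ranking comes out the same in 259, opposite in none, too close to call in 26; this pair was itself counted.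

For one more pair from the class, the difference at B3LYP-D3(BJ)/def2-SVP serves as the estimate at B3LYP-D3(BJ)/def2-TZVP, to within 0.8 kcal/mol eight times out of ten; of the 285 ranked pairs the ranking survives in 259; single reaction energies are shifted at least twice as much, 6.6 kcal/mol against 0.3 kcal/mol in the median; the counts compare one setting with the other and give no verdict on either level.

The rule, applied to this pair, misses by 0.2 kcal/mol, within the 0.8 kcal/mol allowed; at B3LYP-D3(BJ)/def2-SVP as at B3LYP-D3(BJ)/def2-TZVP, the lower reaction energy belongs to the methoxy member.

How often such an estimate holds was counted on some computed cases of the class; for further cases it may hold less often.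

On the same geometries ωB97M-V/def2-TZVP gives reaction energies of -3.0 kcal/mol for the methoxy member and +3.4 kcal/mol for the isopropyl member. Whether the step for the isopropyl member is uphill or downhill therefore depends on the level.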